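`CC[C@:2](C)([CH2:3][CH:1]=[CH2:5])[CH:4]=[CH2:7]`

C5-C7 has to form and C3-C2 has to break: a new bond between the two methylene ends of the reacting chain, and the loss of the bond that joins the quaternary carbon to its allylic neighbour. The step, with its labels, is `CC[C@:2](C)([CH2:3][CH:1]=[CH2:5])[CH:4]=[CH2:7]>>CC/[C:2](C)=[CH:4]/[CH2:7][CH2:5][CH:1]=[CH2:3]`. The reactant, `CC[C@:2](C)([CH2:3][CH:1]=[CH2:5])[CH:4]=[CH2:7]`, is an open-chain hydrocarbon whose reacting chain of six carbons runs C5, C1, C3, C2, C4, C7, with one double bond between C5 and C1 at one end and another between C4 and C7 at the other. C2 is a saturated carbon with four different groups: a methyl group, an ethyl group, the allyl group that begins at C3 and the vinyl group that begins at C4. It is drawn as a stereogenic centre. C3 is a methylene group, C1 and C4 each carry one hydrogen, and C5 and C7 are unsubstituted methylene ends. The methyl and ethyl groups stand on C2 alone, directly at the bond that breaks. In the same step, C1-C3 rises to a double bond and C2-C4 rises to a double bond. C5-C1 drops to a single bond and C4-C7 drops to a single bond. No hydrogen moves. The six atoms of the chain form the ring of the transition state, a chair. The product, `CC/[C:2](C)=[CH:4]/[CH2:7][CH2:5][CH:1]=[CH2:3]`, is again an open-chain diene, with its reacting chain now running C3, C1, C5, C7, C4, C2. C3 has become a terminal methylene group, double-bonded to C1, and C5 and C7 are two adjacent saturated methylene groups linking C1 to C4. The methyl and ethyl groups stay on C2, which is now an alkene carbon and no longer a stereogenic centre, and C4 keeps its one hydrogen. As drawn, the ethyl group stands trans to C7 across the double bond between C2 and C4, and the methyl group stands cis to C7. 32 reactions that we have computed ourselves make up a card of this reaction's class: each, as drawn, a Cope rearrangement, each with a path that joins its two ends; all of them are computed here along the path that passes through a chair-shaped saddle point and forms the new stereogenic double bond in the (E) form, start from a 3,3-disubstituted 1,5-diene, and vary in the second group on the saturated carbon that bears a methyl group. The level is ωB97M-V/def2-TZVP//B3LYP-D3(BJ)/def2-SVP in the gas phase, the energies are electronic, and a barrier counts from the minimum at the reactant end of the path. The card's median barrier is 35.0 kcal/mol, and eight of ten of its barriers lie between 33.5 kcal/mol and 37.9 kcal/mol. How far such an estimate carries, the members show: left out in turn and given the median of the others, they are missed by 1.7 kcal/mol on the mean; for 59% of them the estimate lies within two kcal/mol. Made without this reaction, the estimate is 34.9 kcal/mol. Computed for this reaction itself, the barrier is 37.0 kcal/mol. Against the card's middle eight tenths this barrier lies inside the span. The estimate missed by 2.1 kcal/mol, too low; that is about as large as the card's mean error of 1.7 kcal/mol. At the saddle point, C5-C7 measures 2.13 Å to 2.23 Å in eight of ten of the card's reactions, 2.19 Å by the card's estimate and 2.14 Å in the calculation; C3-C2 measures 2.11 Å to 2.17 Å in eight of ten of the card's reactions, 2.14 Å by the card's estimate and 2.12 Å in the calculation. The saddle point is central, judged by how far the bond changes have come.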